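What can I read off this step from the drawing alone, atom by atom?

Start from the drawing, `C[C:3](C)=[S+:6][O-:1].O=C/[CH:8]=[CH:7]/c1ccco1>>C[C:3]1(C)[S:6][O:1][C@@H:8](C=O)[C@@H:7]1c1ccco1`, and look at what sits on each reacting atom. As drawn, from left to right, this step is a 1,3-dipolar cycloaddition of a sulfine (a thiocarbonyl oxide) to an alkene. In the sulfine, C3 carries two methyl groups and a double bond to S6. S6 has a formal positive charge and is joined to O1, which has a formal negative charge. Each alkene carbon carries one hydrogen. C7 also bears a furan ring, bound through the ring carbon next to the furan oxygen, and C8 bears the formyl group. These two groups stand trans across the double bond as drawn. Two bonds form: C3-C7, between the carbon end of the sulfine and the furan-bearing carbon, and O1-C8, between its oxygen end and the formyl-bearing carbon. C3-S6 drops to a single bond, and C7-C8 drops to a single bond. The product is neutral at S6 and O1 and has a five-membered ring of C3, S6, O1, C8 and C7. C7 and C8 are stereocentres in the product as drawn.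

The barriers told here are electronic energies, all at B3LYP-D3(BJ)/def2-SVP; the structures are the gas-phase ones throughout, and a solvent model is laid on them in single-point calculations; every barrier is taken from the separated molecules. The transition state computed for this step is the endo one. In the gas phase this step's barrier is 15.0 kcal/mol; in a conductor-like polarizable continuum model of acetonitrile it is 18.7 kcal/mol, a shift of +3.7 kcal/mol with the change of medium. In the class as counted, 492 steps, eight of ten shifts lie from +1.2 kcal/mol to +3.6 kcal/mol, around a median of +2.5 kcal/mol; this step is one of the counted; it lies above that span. Should a further step of the class come up, the barrier in the conductor-like model of acetonitrile is estimated as the one in the gas phase plus 2.5 kcal/mol; that estimate has a margin of 1.3 kcal/mol (so far does the span reach from its median); what the margin covers is the shift's spread among the counted steps, not a model's error; the margin of this class is larger than half of its median shift (1.3 kcal/mol against 2.5 kcal/mol): in eight of ten counted steps the barrier shifts the same way, by +1.2 kcal/mol at one end and +3.6 kcal/mol at the other. Worked through for this step, 15.0 kcal/mol plus 2.5 kcal/mol equals 17.5 kcal/mol; in the conductor-like model of acetonitrile the calculation finds 18.7 kcal/mol; the two lie 1.2 kcal/mol apart, inside the margin; without the 2.5 kcal/mol of the rule the gap is 3.7 kcal/mol; the margin goes by the span's longer side, so a step past the end that lies nearer the median may still be inside it. The def2-SVP basis is too small for the bonds of oxidised sulfur. On the same geometries the more reliable ωB97M-V/def2-TZVP gives this step a gas-phase barrier of 25.7 kcal/mol.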